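`Fc1cccc([C:5](=[O:7])[N-:3][N+:4]#[C:8]c2ccccc2)c1`

The bonds C8-O7, N3-C5, C8-N4 and C5-O7 are the ones at stake in the labelled reaction `Fc1cccc([C:5](=[O:7])[N-:3][N+:4]#[C:8]c2ccccc2)c1>>Fc1cccc(-[c:5]2[o:7][c:8](-c3ccccc3)[n:4][n:3]2)c1`. The step drawn here, read from left to right, is a ring closure of an N-acyl nitrile imine to a 1,3,4-oxadiazole.

The reactant is a neutral molecule drawn with two formal charges on neighbouring nitrogens: N3 is negative and N4 is positive. N3 is bonded to the carbonyl carbon C5 and to N4, and N4 holds a triple bond to C8. C5 carries O7 through a double bond, and it also carries a phenyl ring with a fluorine in the meta position relative to C5. C8 carries a phenyl ring with no substituent. The five atoms O7, C5, N3, N4 and C8 form an open chain, with O7 and C8 at its two ends, and these two atoms share no bond in the reactant.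

Reactant and product are isomers, and no bond to hydrogen changes. Neither phenyl ring has a bond among the four that change. C8-O7 is the one bond that forms, and it joins the two ends of the chain. In a Kekulé drawing of the product, C5-O7 drops to a single bond, N3-C5 rises to a double bond, and C8-N4, triple in the reactant, is a double bond. The new ring has five members and carries no formal charge. In it, O7 bridges C5 and C8, while C5 bears the fluorophenyl ring and C8 the phenyl ring.

Geometries from B3LYP-D3(BJ)/def2-SVP; on them electronic energies in the gas phase, barriers from the reactant at its lowest located minimum. At B3LYP-D3(BJ)/def2-SVP this step's barrier is 6.6 kcal/mol, at B3LYP-D3(BJ)/def2-TZVP 6.6 kcal/mol: a move by 0.0 kcal/mol. Eight of ten of the 97 steps of its class computed alike show a move between -0.9 kcal/mol and -0.1 kcal/mol, with a median of -0.2 kcal/mol: this step lies over the upper end of that span. The class's median move, -0.2 kcal/mol, is small: what counts on a next step of this class computed alike is the allowance: the barrier at B3LYP-D3(BJ)/def2-SVP with the median added came within 0.7 kcal/mol of the barrier at B3LYP-D3(BJ)/def2-TZVP in eight of ten or more of these steps. For this step the sum is 6.4 kcal/mol and the barrier at B3LYP-D3(BJ)/def2-TZVP 6.6 kcal/mol: 0.2 kcal/mol apart, within the allowance; the allowance is the longer of the span's two sides, so a step beyond the span's nearer end can still lie within the allowance; with nothing added the two barriers lie 0.0 kcal/mol apart; this step is itself among the 97 steps counted.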